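The question: for the reaction `C[B:9](C)[O:7][CH:2]=[CH2:6].N#Cc1cccc([CH:1]=[O:8])c1>>C[B:9](C)[O:8][C@H:1](c1cccc(C#N)c1)[CH2:6][CH:2]=[O:7]` and its three relatives, which differ in the group on C1, what has to change in the bonds, how high are the barriers, and which other quantity changes from member to member along with the barrier?

Two bonds have to be made and one broken: C6-C1 forms, B9-O8 forms and O7-B9 breaks. As drawn, C6-C2 drops to a single bond, O8-C1 drops to a single bond and C2-O7 rises to a double bond in the same step. Boron passes from O7 to O8, and the new carbon-carbon bond joins the methylene end C6 to the carbonyl carbon C1. The reacting atoms B9, O7, C2, C6, C1 and O8 form a ring of six atoms at the transition state in every member.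

The molecule `[CH2:6]=[CH:2][O:7][B:9](C)C` is the same in all four members, with two methyl groups on B9. What differs is the carbonyl partner. The 3-cyanophenyl member uses `N#Cc1cccc([CH:1]=[O:8])c1`, the dimethoxymethyl member `COC([CH:1]=[O:8])OC`, the 3-fluorophenyl member `[O:8]=[CH:1]c1cccc(F)c1` and the 3,5-difluorophenyl member `[O:8]=[CH:1]c1cc(F)cc(F)c1`. In each, the varied group is bonded directly to C1, the atom that takes up the new bond to C6, and stands outside the ring of reacting atoms. By what is drawn, the members fall into two groups. Three carry a benzene ring on C1, and in these the cyano group or the fluorine atoms stand on ring carbons two bonds away from the ring carbon bonded to C1. In the dimethoxymethyl member, which forms a group of its own, C1 is bonded to a saturated carbon that bears two methoxy groups.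

How high is the barrier for each member? What follows is electronic energy at ωB97M-V/def2-TZVP on geometries from B3LYP-D3(BJ)/def2-SVP in the gas phase, with each barrier counted from the separated molecules, wherever nothing else is named. The calculation places the members in rising order of the barrier in electronic energy above the separated molecules at ωB97M-V/def2-TZVP//B3LYP-D3(BJ)/def2-SVP in the gas phase: the dimethoxymethyl member, 2.5 kcal/mol; the 3,5-difluorophenyl member, 3.9 kcal/mol, and the 3-fluorophenyl member, 3.9 kcal/mol, and the 3-cyanophenyl member, 4.0 kcal/mol, about the same.

Which other quantity changes from member to member along with these barriers? The reaction energy is the first to ask about. The four reactions stand in rising order of the reaction energy in electronic energy between the separate, relaxed molecules of the two sides at ωB97M-V/def2-TZVP//B3LYP-D3(BJ)/def2-SVP in the gas phase: the dimethoxymethyl member, -32.0 kcal/mol; the 3,5-difluorophenyl member, -25.7 kcal/mol, and the 3-cyanophenyl member, -25.4 kcal/mol, and the 3-fluorophenyl member, -24.8 kcal/mol, about the same.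

The second quantity is the geometry of the saddle point. The charges are IAO charges and the bond orders are of Wiberg's kind, in the IAO basis, at B3LYP-D3(BJ)/def2-SVP. How long is the forming bond between C6 and C1 in each optimised structure? The saddle points line up in rising order of the length of C6-C1 at the transition state: the 3-fluorophenyl member, 2.17 Å; the 3,5-difluorophenyl member, 2.21 Å, and the 3-cyanophenyl member, 2.21 Å, about the same; the dimethoxymethyl member, 2.45 Å. And how long is B9-O8, the bond that boron makes to the carbonyl oxygen? Here the computed structures stand in rising order of the length of B9-O8 at the transition state: the 3,5-difluorophenyl member, 1.56 Å, and the 3-fluorophenyl member, 1.56 Å, and the 3-cyanophenyl member, 1.57 Å, about the same; the dimethoxymethyl member, 1.62 Å.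

The two bonds from boron to oxygen can also be set against each other inside each member. O7-B9 at the transition state of the dimethoxymethyl member, 1.50 Å, is shorter than B9-O8, 1.62 Å, and B9-O8 is further along than O7-B9 at the transition state of the dimethoxymethyl member. Among the members with a benzene ring, O7-B9 at the transition state of the 3-cyanophenyl member, 1.53 Å, is shorter than B9-O8, 1.57 Å, and B9-O8 is further along than O7-B9 at the transition state of the 3-cyanophenyl member. In the other two of that group, B9-O8 at the transition state of the 3-fluorophenyl member, 1.56 Å, and O7-B9, 1.54 Å, are about the same, while B9-O8 at the transition state of the 3,5-difluorophenyl member, 1.56 Å, and O7-B9, 1.54 Å, are about the same. As for how far each bond has come, at the transition state of the 3-fluorophenyl member, B9-O8 is further along than O7-B9, and at the transition state of the 3,5-difluorophenyl member, B9-O8 is further along than O7-B9.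

Where on the path does each saddle point stand? The transition state of the dimethoxymethyl member is early, and B9-O8 is further along than C6-C1 at the transition state of the dimethoxymethyl member. In the group with a benzene ring on C1, the transition state of the 3-cyanophenyl member is central, the transition state of the 3-fluorophenyl member is central and the transition state of the 3,5-difluorophenyl member is central.

A third quantity remains: the charge on the two oxygen atoms between which boron moves. At O8, the atom that receives boron, the calculation finds the members in rising order of the charge on O8 at the transition state: the 3,5-difluorophenyl member, -0.33 e, and the 3-cyanophenyl member, -0.33 e, and the 3-fluorophenyl member, -0.33 e, about the same; the dimethoxymethyl member, -0.27 e. At O7, the atom that gives boron up, the values stand in rising order of the charge on O7 at the transition state: the dimethoxymethyl member, -0.35 e; the 3,5-difluorophenyl member, -0.32 e, and the 3-cyanophenyl member, -0.32 e, and the 3-fluorophenyl member, -0.31 e, about the same.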